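`CO[C:7]1=[CH:9]C[CH:2]=[CH:8]1.FC(F)[CH:4]=[O:6]`

Look first at what sits on the reacting atoms. The left-hand molecule is a five-membered ring holding two conjugated double bonds, and its diene ends are C9 and C2. The methoxy group stands on C7, right next to C9, and C2 carries only hydrogen. In the aldehyde, the carbonyl carbon C4 carries the difluoromethyl group. The step as drawn is `CO[C:7]1=[CH:9]C[CH:2]=[CH:8]1.FC(F)[CH:4]=[O:6]>>CO[C:7]1=[CH:8][C@H:2]2C[C@@H:9]1[O:6][C@H:4]2C(F)F`. The step drawn here, read from left to right, is a hetero-Diels-Alder reaction of a diene with a heterodienophile. C2-C4 and C9-O6 are the new bonds. C4-O6 drops to a single bond, C2-C8 and C7-C9 drop to single bonds, and C8-C7 rises to a double bond. The reacting atoms form a ring of six atoms at the transition state, in the endo arrangement.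

From the structures one would expect the methoxy group to make the diene a better donor. The difluoromethyl group should make the aldehyde a much better acceptor than a plain aldehyde. The forecaster reasoned that this pairing would make the addition fairly easy for a carbonyl partner. The forecaster reasoned that two pi bonds would be traded for two sigma bonds. It expected less energy back than from an all-carbon addition, but it expected the new carbon-oxygen bond and the enol ether to keep the reaction downhill.

How high is the climb? What follows is electronic energy at ωB97M-V/def2-TZVP on geometries from B3LYP-D3(BJ)/def2-SVP in the gas phase, with each barrier counted from the separated molecules, wherever nothing else is named. The calculation finds a 15.5 kcal/mol barrier at ωB97M-V/def2-TZVP//B3LYP-D3(BJ)/def2-SVP in the gas phase, in electronic energy, above the separated molecules. The blind forecast of 19.0 kcal/mol for the barrier in electronic energy above the separated molecules at ωB97M-V/def2-TZVP//B3LYP-D3(BJ)/def2-SVP in the gas phase proved 3.5 kcal/mol too high.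

The same saddle point can be quoted in other kinds of energy. Zero-point energy brings a 17.7 kcal/mol barrier at ωB97M-V/def2-TZVP//B3LYP-D3(BJ)/def2-SVP in the gas phase, in electronic energy with zero-point energy, above the separated molecules. Then comes a 16.8 kcal/mol barrier at ωB97M-V/def2-TZVP//B3LYP-D3(BJ)/def2-SVP in the gas phase, in enthalpy, above the separated molecules. The move to free energy brings a 31.1 kcal/mol barrier at ωB97M-V/def2-TZVP//B3LYP-D3(BJ)/def2-SVP in the gas phase, in free energy (harmonic, 1 atm), above the separated molecules. Treating the low modes after Grimme gives a 31.6 kcal/mol barrier at ωB97M-V/def2-TZVP//B3LYP-D3(BJ)/def2-SVP in the gas phase, in free energy (low modes after Grimme, 1 atm), above the separated molecules.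

A standard state fixes the concentration at which each species is counted, a pressure for a gas and a molarity for a dissolved species. On the molar standard state, the harmonic treatment has a 29.2 kcal/mol barrier at ωB97M-V/def2-TZVP//B3LYP-D3(BJ)/def2-SVP in the gas phase, in free energy (harmonic, 1 M), above the separated molecules. The Grimme treatment on that state has a 29.7 kcal/mol barrier at ωB97M-V/def2-TZVP//B3LYP-D3(BJ)/def2-SVP in the gas phase, in free energy (low modes after Grimme, 1 M), above the separated molecules.

Now to where the step leads. The path ends with a reaction energy of -10.3 kcal/mol at ωB97M-V/def2-TZVP//B3LYP-D3(BJ)/def2-SVP in the gas phase, in electronic energy, between the minima at the two ends of the path. A second method gives a reaction energy of -6.5 kcal/mol at B3LYP-D3(BJ)/def2-SVP in the gas phase, in electronic energy, between the minima at the two ends of the path. The two sides as free molecules show a reaction energy of -19.4 kcal/mol at ωB97M-V/def2-TZVP//B3LYP-D3(BJ)/def2-SVP in the gas phase, in electronic energy, between the separate, relaxed molecules of the two sides. The blind forecast of -16.0 kcal/mol for the reaction energy in electronic energy between the separate, relaxed molecules of the two sides at ωB97M-V/def2-TZVP//B3LYP-D3(BJ)/def2-SVP in the gas phase proved 3.4 kcal/mol too high.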